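`C/[N+:6]([CH2-:2])=[CH:3]\C#N.N#C[C:1]#[C:5]C#N`

I start with the bonds. C3-C1 forms. C2-C5 forms. Those are the two new bonds, and I keep their labels fixed in my head.

Now the partners. One is `C/[N+:6]([CH2-:2])=[CH:3]\C#N`. N6 carries the positive charge and a methyl group. C2 is a methylene end with the negative charge. C3 is drawn with a double bond to N6 and bears one hydrogen and a cyano group. So the reacting unit runs C2, N6, C3. The other partner is `N#C[C:1]#[C:5]C#N`. C1 and C5 are joined by a triple bond, and each carries a cyano group.

I write the product next: `C[N:6]1[CH2:2][C:5](C#N)=[C:1](C#N)[C@@H:3]1C#N`. I walk round it: N6, C2, C5, C1, C3, and again N6. That is a five-membered ring. C1-C5 is drawn as a triple bond in the reactant and as a double bond in the product, and N6-C3 drops from a double bond to a single bond. All three cyano groups are kept, and so is the methyl group on nitrogen. C3 is now a stereocentre with four different neighbours.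

What is open? Where on the path does the transition state lie? How high is the barrier? How do the two new bonds compare at the top? Does the path pause anywhere between the ends? I answer none of these yet. I walk the path.

Two conventions before any number. On the bookkeeping of bonds, by bond order is meant the Wiberg bond order in the IAO basis, by charge the IAO charge. On the energies, the level is B3LYP-D3(BJ)/def2-SVP in the gas phase and the energies are given in electronic energy, unless something else is named; a barrier is counted from the complex of the two partners.

I begin at the reactant end and look for the top. In the calculation, the transition state comes at 16% of the stretch of the path in which the bonds change. I want the two carbon-carbon gaps at exactly that place, and the energy with them. The computed path says that at 16% of the stretch of the path in which the bonds change the electronic energy at B3LYP-D3(BJ)/def2-SVP in the gas phase is 0.8 kcal/mol above the complex of the two partners, with C3-C1 at 2.54 Å (bond order 0.17), C2-C5 at 2.48 Å (0.18). The climb is then a 0.8 kcal/mol barrier in electronic energy above the complex of the two partners at B3LYP-D3(BJ)/def2-SVP in the gas phase. A single-point energy on the same geometry gives a 0.3 kcal/mol barrier in electronic energy above the complex of the two partners at ωB97M-V/def2-TZVP//B3LYP-D3(BJ)/def2-SVP in the gas phase.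

Which of the two new bonds has come further at the top? C2-C5 and C3-C1 are about equally far along at the transition state. And how is the position of this saddle point to be named? Judged by how far the bond changes have come, the transition state is early.

Next I ask about the shape of what lies beyond the top. Is there a second event on the way to the ring? According to the calculation, the path has a single stage.

I move on along the stretch and mark where each new bond passes its midpoint. For the bond at the methylene end, C2-C5 is half changed at 46% of the stretch of the path in which the bonds change. For the bond at the carbon with the cyano group, C3-C1 is half changed at 57% of that stretch.

Now the product end. I look again at the same two distances, at their bond orders, and at the energy against the complex. Close to the finished ring, at 97% of the stretch of the path in which the bonds change the electronic energy at B3LYP-D3(BJ)/def2-SVP in the gas phase is 44.4 kcal/mol below the complex of the two partners, with C3-C1 at 1.65 Å (bond order 0.87), C2-C5 at 1.56 Å (0.93).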